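Student: Which bonds change in this step, how high is its barrier, and how far does that number differ from level to level?

Tutor: Three drawn bonds change in `CC(C)[C:6]1([S@:1](C)=[O:9])CCC[CH2:8]1>>CC(C)[C:6]1=[CH:8]CCC1.C[S:1][OH:9]`: H8-O9 forms, while H8-C8 and C6-S1 break. Let us read that off the structures slowly. On the left stands a carbon ring of five atoms. C6 is one ring atom, and it carries an isopropyl group and a sulfur atom, S1, which bears a methyl group and the oxygen O9. C8 is the ring neighbour of C6, and H8 is one of the hydrogens on C8. On the right the same ring is there, with the isopropyl group still on C6, and C8-C6 rises to a double bond. The sulfur has left the ring: S1 keeps its methyl group and O9, S1-O9 drops to a single bond, and O9 now carries the former H8. So one small molecule splits off from the ring, and the hydrogen it takes along comes from the ring carbon beside the one that held the sulfur. The step drawn here, read from left to right, is a sulfoxide syn elimination.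

Now we can ask about energies. How high is the saddle point between these two sides? How far does that height differ from level to level? The saddle point and the minima on both sides were optimised at B3LYP-D3(BJ)/def2-SVP, and each other level here is a single point on those structures. The setting, unless another is named: electronic energy, B3LYP-D3(BJ)/def2-SVP, the gas phase, with a barrier measured from the reactant at its lowest located minimum.

Take the other levels in turn, beginning with one that differs from the geometry's own in the basis set alone: going from B3LYP-D3(BJ)/def2-SVP to B3LYP-D3(BJ)/6-31G(d)//B3LYP-D3(BJ)/def2-SVP, in electronic energy in the gas phase, raises the barrier, counted from the reactant at its lowest located minimum, by 2.7 kcal/mol. Another basis set alone comes next: going from B3LYP-D3(BJ)/def2-SVP to B3LYP-D3(BJ)/def2-TZVP//B3LYP-D3(BJ)/def2-SVP, in electronic energy in the gas phase, raises the barrier, counted from the reactant at its lowest located minimum, by 5.7 kcal/mol. Then comes a level with another method and another basis set: going from B3LYP-D3(BJ)/def2-SVP to M06-2X/6-31G(d)//B3LYP-D3(BJ)/def2-SVP, in electronic energy in the gas phase, raises the barrier, counted from the reactant at its lowest located minimum, by 8.3 kcal/mol. Last stands a second level of that sort: going from B3LYP-D3(BJ)/def2-SVP to ωB97M-V/def2-TZVP//B3LYP-D3(BJ)/def2-SVP, in electronic energy in the gas phase, raises the barrier, counted from the reactant at its lowest located minimum, by 12.6 kcal/mol.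

With the shifts told, what are the barriers themselves? One set of structures, the saddle point and the minima on both sides as optimised at B3LYP-D3(BJ)/def2-SVP, gives a barrier in electronic energy above the reactant at its lowest located minimum in the gas phase of 20.9 kcal/mol at B3LYP-D3(BJ)/def2-SVP, 23.6 kcal/mol at B3LYP-D3(BJ)/6-31G(d), 26.6 kcal/mol at B3LYP-D3(BJ)/def2-TZVP, 29.2 kcal/mol at M06-2X/6-31G(d) and 33.5 kcal/mol at ωB97M-V/def2-TZVP.

Now the other end of the path: what reaction energy separates the reactant from the two products once they are apart? The calculation starts from a 10.4 kcal/mol reaction energy between the separate, relaxed molecules of the two sides, in electronic energy at B3LYP-D3(BJ)/def2-SVP in the gas phase. Next comes a 13.3 kcal/mol reaction energy between the separate, relaxed molecules of the two sides, in electronic energy at B3LYP-D3(BJ)/6-31G(d)//B3LYP-D3(BJ)/def2-SVP in the gas phase. The second basis set brings a 14.5 kcal/mol reaction energy between the separate, relaxed molecules of the two sides, in electronic energy at B3LYP-D3(BJ)/def2-TZVP//B3LYP-D3(BJ)/def2-SVP in the gas phase. Then stands a 12.0 kcal/mol reaction energy between the separate, relaxed molecules of the two sides, in electronic energy at M06-2X/6-31G(d)//B3LYP-D3(BJ)/def2-SVP in the gas phase. The list closes with a 16.0 kcal/mol reaction energy between the separate, relaxed molecules of the two sides, in electronic energy at ωB97M-V/def2-TZVP//B3LYP-D3(BJ)/def2-SVP in the gas phase.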